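How high is the barrier to turning the aryl ring of this molecule? Let us begin with the drawing, and look at it before reaching for any energy. `C1([CH2:2][c:3]2[n:4]([n:8]c(C)c2C(C1)=O)-[c:7]1[c:6]([CH3:5])ccc([cH:9]1)C)(C)C` OrbMol v2 (a neural network potential) gave the energies and coordinates. The moving part is N4-C7, the bond that joins a nitrogen of the five-membered ring to the benzene ring. No bond forms or breaks: this is a rotation about the bond between two aromatic rings, through the flat form. Around N4-C7, C6 bears a methyl group, C9 bears a hydrogen, C3 belongs to a fused ring and N8 is bare. Look also at what lies around those atoms: C3 carries a methylene group, the fused six-membered ring holds a ketone and a carbon with a pair of methyl groups, and the benzene ring has a further methyl group on the carbon beside C9. In the flat form C3 lines up with C9, and N8 with C6. A second flat form, C3 beside C6, was left out.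

The forecaster judged this the gentler passage, since H9 met the methylene and the methyl group on C6 met the bare N8, whereas the alternative would have pushed methyl against methylene. The forecaster took H9 against the methylene hydrogens, H2 among them, as the main contact, and the methyl hydrogens, H5 among them, against N8 as a milder one that might even have attracted a little. The five-membered ring splayed its substituents outward, and fusion pulled the methylene further from the aryl group, which the forecaster counted as relief. Conjugation recovering in the flat form and some angle bending were expected to offset part of the cost, leaving a modest barrier. The start was pictured as strongly twisted, with a group flanking the bond on each ring, yet held short of perpendicular by weak conjugation.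

Now you can follow the calculated path, geometry first. The potential imitates ωB97M-V in def2-TZVPD. The angle between the two ring planes moves from about 60° through 8° at the transition state to about 65°. The torsion angle C3-N4-C7-C6 measures 169° at the saddle point. Next, read the contacts the forecaster singled out. Where C3 passes C9, H2···H9 closes to 1.81 Å at the transition state. At the transition state, where N8 meets C6, N8···H5 is down to 2.49 Å. Then check the atoms at the bond itself. At the start the angle N8-N4-C7 is 121°, at the saddle point 118°, at the end 120°. N4-C7 runs from 1.43 Å through 1.44 Å in the transition state to 1.43 Å. Energy comes last. Gas-phase electronic energy is meant, counted from the starting form. Here is the answer to your question: the turn meets a 9.3 kcal/mol barrier. The path began from a single initial conformer. The end lies at 0.4 kcal/mol against the start, which counts as level. That leaves the verdicts on the forecast. The guess for the barrier, 5.5 kcal/mol, proved 3.8 kcal/mol too low. For the twist at the start the forecast stood at 66°, about 6° too wide.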